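Let us read the drawing before anything else, class. Here is the starting molecule with its reacting atoms labelled: `COC(=O)C[C:4]1=[CH:3][N:6](C(=O)OC)[CH2:5]1`. N6 carries a methoxycarbonyl group. C4 carries a side chain, a methylene joined to a methyl ester group. C3 bears a single hydrogen, and C5 is a methylene with two hydrogens. What links these atoms? N6 is bonded to both C3 and C5, C5 is bonded to C4, and C3 is double-bonded to C4. The molecule holds a four-membered ring, then, with one double bond in it.

Now the whole change as drawn: `COC(=O)C[C:4]1=[CH:3][N:6](C(=O)OC)[CH2:5]1>>COC(=O)C[C:4](/[CH:3]=[N:6]/C(=O)OC)=[CH2:5]`. As drawn, from left to right, this step is a ring opening of N-acyl-2-azetines to N-acyl-1-azadienes.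

What do you see when you lay the two sides next to each other? The right-hand side, `[CH2:5]=[C:4](/[CH:3]=[N:6]/C(=O)OC)CC(=O)OC`, is an open chain with no ring in it. The ring has gone, so N6-C5 breaks. N6-C3 rises to a double bond, and N6 keeps its methoxycarbonyl group. C4-C5 rises to a double bond, and C5 stands as a methylene end on the right. C3-C4 drops to a single bond. The side chain with the ester group stays on C4 on both sides, and C3 keeps its hydrogen.

The drawing stops there. For the rest you turn to the calculation. The setting, unless another is named: electronic energy, B3LYP-D3(BJ)/def2-SVP, the gas phase, with a barrier measured from the minimum at the reactant end of the path. Bond orders are Wiberg bond orders in the IAO basis. The path has a single stage.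

Put your finger on N6-C5, the bond that breaks. At 49% of the stretch of the path in which the bonds change, the electronic energy at B3LYP-D3(BJ)/def2-SVP in the gas phase is 33.2 kcal/mol above the minimum at the reactant end of the path, with N6-C5 at 2.00 Å (bond order 0.62).

Where does the transition state lie? The transition state lies at 54% of the stretch of the path in which the bonds change. And how high does it stand? The calculation gives a barrier of 33.6 kcal/mol in electronic energy above the minimum at the reactant end of the path at B3LYP-D3(BJ)/def2-SVP in the gas phase. Beside it stands a barrier of 35.3 kcal/mol in electronic energy above the minimum at the reactant end of the path at ωB97M-V/def2-TZVP//B3LYP-D3(BJ)/def2-SVP in the gas phase.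

How far has N6-C5 changed at the transition state? At the transition state the breaking bond stands at 46% of its change in bond order; under 40% counts as early and over 60% as late, so it is central; the per cent of the stretch measures something else, the place on the way. Where along the stretch does N6-C5 reach the midpoint of its change? N6-C5 has made half of its change by 56% of the stretch of the path in which the bonds change.

Now stay with N6-C5 for one more look, at the close of that stretch. At 100% of the stretch of the path in which the bonds change, the electronic energy at B3LYP-D3(BJ)/def2-SVP in the gas phase is 14.0 kcal/mol above the minimum at the reactant end of the path, with N6-C5 at 2.36 Å (bond order 0.13). At 100% of that stretch the path is not yet at its end: the energy there lies 25.2 kcal/mol above the minimum at the product end of the path. The calculation gives a reaction energy that comes to -11.2 kcal/mol in electronic energy between the minima at the two ends of the path at B3LYP-D3(BJ)/def2-SVP in the gas phase.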